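The forecaster saw the structures, the bonds that change and the level of theory, and it saw no number of the calculation: no energy and no length. The reaction in front of it is `O=CC1(C=O)C[C:6](=[S:10])C1.C[C:4](=[O:2])[O:7][OH:9]>>O=CC1(C=O)C[C:6](=[S:10]=[O:9])C1.C[C:4]([OH:2])=[O:7]`. As drawn, from left to right, this step is an oxidation of a thiocarbonyl compound at sulfur to a sulfine (a thiocarbonyl oxide) by a peracid. Partner A is `O=CC1(C=O)C[C:6](=[S:10])C1`, which bears C6 and S10, and partner B is `C[C:4](=[O:2])[O:7][OH:9]`, which bears O2, C4, O7, H9 and O9.

Partner A carries a four-membered carbon ring. C6 is one corner of that ring and holds S10 by a double bond, and the ring carbon opposite C6 bears two aldehyde groups. Partner B has a methyl group on C4. C4 is double-bonded to O2 and single-bonded to O7, O7 is joined to O9, and O9 carries H9. As drawn, S10-O9 and H9-O2 form, while O9-H9 and O9-O7 break. In the drawing C4-O2 drops to a single bond and O7-C4 rises to a double bond.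

The forecaster reasoned that S10 would attack O9 along the axis of the weak oxygen-oxygen bond. It argued that O9-O7 would cleave as S10-O9 formed, and that H9 would slide onto O2 of the same acid. The forecaster thought that a thiocarbonyl sulfur would be soft and polarizable, and that it should be much more nucleophilic than an alkene. It expected the attack on the peroxide oxygen to be easy. It reasoned that the ring should not hinder the approach to sulfur. The forecaster judged that the two aldehyde groups would draw some electron density from sulfur through the ring bonds and would raise the barrier a little. It assumed that they could not conjugate with the thiocarbonyl group. The forecaster guessed one figure for the barrier above the separated molecules. The forecaster expected an early transition state because the nucleophile should be strong and the peroxide bond should be weak. It pictured O9-O7 as moderately stretched from its resting length, and it guessed a figure for that length. It pictured H9-O2 as a contact drawn in but short of a covalent bond, and it guessed a figure there too.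

Turning to the calculation, energies are given in electronic energy at ωB97M-V/def2-TZVP//B3LYP-D3(BJ)/def2-SVP in the gas phase and a barrier is counted from the separated molecules, unless something else is named. The barrier in electronic energy above the separated molecules in the gas phase, always with the saddle point and the minima on both sides as optimised at B3LYP-D3(BJ)/def2-SVP, comes to 7.1 kcal/mol at B3LYP-D3(BJ)/def2-SVP, 11.1 kcal/mol at B3LYP/6-31G(d), 18.9 kcal/mol at M06-2X/6-311+G(d,p), 21.5 kcal/mol at M06-2X/6-31G(d) and 17.7 kcal/mol at ωB97M-V/def2-TZVP. The blind forecast of 12.0 kcal/mol for the barrier in electronic energy above the separated molecules at ωB97M-V/def2-TZVP//B3LYP-D3(BJ)/def2-SVP in the gas phase came out 5.7 kcal/mol too low. The step as a whole comes with a -45.9 kcal/mol reaction energy in electronic energy between the separate, relaxed molecules of the two sides at ωB97M-V/def2-TZVP//B3LYP-D3(BJ)/def2-SVP in the gas phase.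

What does it cost to bring the partners into shape for the climb? The electronic distortion energy of partner A at B3LYP-D3(BJ)/def2-SVP in the gas phase, 0.5 kcal/mol, is smaller than that of partner B, 29.3 kcal/mol. Once distorted, the pair meets with an electronic interaction energy of -22.6 kcal/mol between the two distorted partners at the transition state at B3LYP-D3(BJ)/def2-SVP in the gas phase.

How does the top of the climb look? The path has a single stage, and the saddle point has a single imaginary frequency of 342i cm-1. The new sulfur contact and the old proton bond appear as S10-O9 measuring 2.11 Å at the transition state and O9-H9 measuring 1.01 Å. The peroxide bond enters with O9-O7 measuring 1.43 Å at the reactant end of the path and reaches O9-O7 measuring 1.87 Å at the transition state. The forecast of 1.85 Å for O9-O7 came out 0.02 Å too short, which counts as a hit. The proton's new bond ends with H9-O2 measuring 1.00 Å at the product end of the path, and on the way there the path passes H9-O2 measuring 1.63 Å at the transition state. The forecast of 1.55 Å for H9-O2 came out 0.08 Å too short, which counts as a hit.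

Next comes the question of how far each bond has got. Bond orders are Wiberg bond orders in the IAO basis and charges are IAO charges, at B3LYP-D3(BJ)/def2-SVP. Charge moves between the partners: partner A has given up 0.46 e of charge at the transition state, and partner B has taken up 0.46 e of charge at the transition state. The sulfur atom appears as S10 with a charge of -0.01 e at the reactant end of the path, then S10 with a charge of 0.31 e at the transition state. On the peracid side the same comparison runs from O7 with a charge of -0.16 e at the reactant end of the path to O7 with a charge of -0.37 e at the transition state. The motion over the barrier sits with the heavy atoms: of the stretching of the four forming and breaking bonds in the imaginary mode, S10-O9 makes up 50%, and of the stretching of the four forming and breaking bonds in the imaginary mode, O9-O7 makes up 45%. For those two bonds, S10-O9 stands at 41% of its change in bond order at the transition state, and O9-O7 stands at 52% of its change in bond order. For the two bonds to the proton, H9-O2 stands at 16% of its change in bond order, and O9-H9 stands at 8% of its change in bond order. The four forming and breaking bonds have made 29% of their change in bond order on average. The blind forecast that the transition state would be early holds: the transition state is early.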